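`[CH:1]#[N+:3][S-:7].CC(=O)c1ccc([C:8]#[CH:2])cc1`

Bonds C1-C2 and S7-C8 have to be made in `[CH:1]#[N+:3][S-:7].CC(=O)c1ccc([C:8]#[CH:2])cc1>>CC(=O)c1ccc(-[c:8]2[s:7][n:3][cH:1][cH:2]2)cc1`. As drawn, from left to right, this step is a 1,3-dipolar cycloaddition of a nitrile sulfide to an alkyne. The nitrile sulfide `[CH:1]#[N+:3][S-:7]` is a chain of three heavy atoms, C1, N3 and S7, with a formal positive charge on N3 and a formal negative charge on S7. C1 carries one hydrogen and is triply bonded to N3. Its partner `CC(=O)c1ccc([C:8]#[CH:2])cc1` is a terminal alkyne: C2 carries one hydrogen, and C8 is attached to a benzene ring that has an acetyl group in the para position. The product `CC(=O)c1ccc(-[c:8]2[s:7][n:3][cH:1][cH:2]2)cc1` is an uncharged isothiazole, a five-membered ring of S7, N3, C1, C2 and C8. The new S7-C8 bond puts sulfur on the carbon that bears the benzene ring, and the new C1-C2 bond joins the two hydrogen-bearing carbons. No bond is gone on the product side: C1-N3 and C2-C8 are triple bonds on the left, and in a Kekulé drawing of the new ring each is a double bond. The product holds every atom of both reactants, and no second product stands on the right. The geometries come from B3LYP-D3(BJ)/def2-SVP and stay the same at both levels; the energies are electronic, in the gas phase; by reaction energy is meant the difference between the separate, relaxed molecules of the two sides. From B3LYP/def2-SVP to B3LYP-D3(BJ)/def2-SVP this step's reaction energy goes from -78.1 kcal/mol to -84.8 kcal/mol: a shift of -6.7 kcal/mol. Over 396 counted steps of this class, the shift has a median of -8.8 kcal/mol, eight of ten from -10.6 kcal/mol to -7.0 kcal/mol; this step is among those counted and lies over that span. As to a further step of the class, the estimate of the reaction energy at B3LYP-D3(BJ)/def2-SVP is the value at B3LYP/def2-SVP less 8.8 kcal/mol, allowing 1.8 kcal/mol, as far as that span reaches from the median; the margin is on the shift between the two levels alone, not on how accurate either level is. Worked on this step, -78.1 kcal/mol less 8.8 kcal/mol makes -86.9 kcal/mol; the value computed at B3LYP-D3(BJ)/def2-SVP is -84.8 kcal/mol, 2.1 kcal/mol away, outside the margin.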